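`Fc1ccc(-c2ccsc2[CH:6]=[O:8])c(Cl)c1.[FeH2:4]<-1<-2(<-[P](CC[NH:7]2CC[P:3]1(c1ccccc1)c1ccccc1)(c1ccccc1)c1ccccc1)<-[C-]#[O+]`

Both sides of this step hold the same iron centre Fe4, the same carbon monoxide, the same pincer frame and the same thiophene ring with its chlorofluorophenyl group, and H4a sits on Fe4 throughout. The step joins an iron dihydride and a thiophene aldehyde: `Fc1ccc(-c2ccsc2[CH:6]=[O:8])c(Cl)c1.[FeH2:4]<-1<-2(<-[P](CC[NH:7]2CC[P:3]1(c1ccccc1)c1ccccc1)(c1ccccc1)c1ccccc1)<-[C-]#[O+]>>[FeH+:4]<-1<-2(<-[P:3](c3ccccc3)(CC[NH:7]1CC[P]2(c1ccccc1)c1ccccc1)c1ccccc1)<-[C-]#[O+].Fc1ccc(-c2ccsc2[CH2:6][O-:8])c(Cl)c1`

What happens here is the shift of a hydride from a pincer complex of iron to a carbonyl group, as far as the ion pair. In the starting complex Fe4 carries carbon monoxide and an amine pincer with two diphenylphosphino arms, with N7 and P3 among its donor atoms, and the hydrides H4a and H4b complete the set on the metal. OrbMol v2 (a neural network potential) yielded the energies and structures. Arrows in the drawing mark ligands that give both electrons of the bond. On the organic partner, the aldehyde group stands on the ring carbon next to sulfur, with the aryl group on the neighbouring ring carbon. As drawn, C6-H4b forms, and Fe4-H4b breaks. C6 carries the thiophene ring, its own hydrogen and O8, and at the end O8 bears the negative charge of an alkoxide while the iron fragment bears a positive one.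

The drawing leaves several matters open. How do the two partners stand to each other at the start? The two drawn molecules make up one complex at the start. Does C6 alone hold H4b at the end? The drawing omits it, but at the end H4b is still held by Fe4 as well. The amine nitrogen N7 bears H7, and the partner offers O8: what becomes of that pair of atoms? H7 stays on N7, and at the end it holds O8 in an ion pair, and its own move was not followed. Which spin state applies along the step? The complex was taken as a singlet at all three points.

For the shape, the saddle point carries the whole account. No bond lengths are given for the start and the end, as too few were checked. The hydrogen in transit sits between its old and new partners: C6-H4b reads 1.60 Å at the saddle point, and Fe4-H4b is 1.64 Å at the saddle. At the transition state O8-C6 measures 1.26 Å, and O8···H7 is 1.73 Å at the saddle point. At the transition state N7-H7 is 1.03 Å, and Fe4-H4a stands at 1.53 Å at the transition state. At the saddle point Fe4-N7 comes to 2.06 Å, and Fe4-P3 is 2.19 Å in the transition structure.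

OrbMol v2 was fitted to ωB97M-V/def2-TZVPD, and a small network taught at that level on like steps corrected its electronic energies. The electronic energies hold no zero-point energy, while a hydrogen moves in this step. The scale is gas-phase electronic energy, from the first minimum. The path from the complex to the ion pair passes over a 5.1 kcal/mol barrier. The barrier starts from one arrangement and conformer of the partners, and a lower one is not ruled out. The end lies 1.5 kcal/mol above the start, which leaves a barrier that comes to 3.6 kcal/mol for the way back.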